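Look at the drawn structures with me before any energy comes in. Here is the methylthio member as a reaction: `CO[C:7]1=[CH:6][C@H:8]2[O:2][C:1](=O)[C@@H:9]1[C:4](SC)=[C:5]2C>>CO[c:7]1[cH:6][cH:8][c:5](C)[c:4](SC)[cH:9]1.O=[C:1]=[O:2]`. The methoxy member starts from `CO[C:7]1=[CH:6][C@H:8]2[O:2][C:1](=O)[C@@H:9]1[C:4](OC)=[C:5]2C`, and you can lay one drawing over the other: the two differ only in the group on C4. What sits around the reacting atoms? C1 carries the carbonyl oxygen and is bonded to O2, and the two atoms form a bridge from C9 to C8. Two bonds break, C9-C1 and C8-O2. Carbon dioxide leaves, and what remains is a benzene ring that keeps the methoxy group on C7, the methyl group on C5 and the varied group on C4.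

Where does the change sit? C4 carries neither breaking bond itself. It stands next to C9, which loses C1, and it is double-bonded to C5, the neighbour of C8, which loses O2. What does oxygen against sulfur on C4 do to the barrier? And what happens at C9 and to the two breaking bonds?

Unless something else is named, an energy here is an electronic energy at ωB97M-V/def2-TZVP on geometries from B3LYP-D3(BJ)/def2-SVP in the gas phase, and a barrier is counted from the reactant at its lowest located minimum. Now make the swap from oxygen to sulfur on C4: from the methoxy member to the methylthio member the barrier in electronic energy above the reactant at its lowest located minimum at ωB97M-V/def2-TZVP//B3LYP-D3(BJ)/def2-SVP in the gas phase goes up by 3.4 kcal/mol, from 13.9 kcal/mol to 17.3 kcal/mol.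

Next, go to each transition state and ask the same things of both members. By bond order is meant the Wiberg bond order in the IAO basis, by charge the IAO charge, at B3LYP-D3(BJ)/def2-SVP. Begin at the neighbour of the changed group. What charge does C9 carry? The charge on C9 at the transition state of the methoxy member, -0.22 e, is more negative than that at the transition state of the methylthio member, -0.19 e.

Now the bonds, starting with C9-C1, which ends at that same atom. Which has come further, C9-C1 or C8-O2? Take the methoxy member: C8-O2 is further along than C9-C1 at the transition state of the methoxy member. And the methylthio member? At the transition state of the methylthio member, C8-O2 is further along than C9-C1.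

Where on the path do the saddle points lie? The transition state is early in both members. And the other reacting atoms? The two members are about the same in the mean share of their change in bond order that the two breaking bonds have made, the charge on C8, the charge on O2, the charge on C1 and the synchronicity, all at the transition state.

Where does the step end, once carbon dioxide has gone? The reaction energy in electronic energy between the separate, relaxed molecules of the two sides at ωB97M-V/def2-TZVP//B3LYP-D3(BJ)/def2-SVP in the gas phase for the methylthio member, -38.5 kcal/mol, is higher than that for the methoxy member, -43.3 kcal/mol.

Back to the two barriers: the barrier in electronic energy above the reactant at its lowest located minimum at B3LYP-D3(BJ)/def2-SVP in the gas phase for the methylthio member, 12.1 kcal/mol, is higher than that for the methoxy member, 9.8 kcal/mol.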